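Before any calculation, the forecaster could see the two structures, the bonds that change, the level, the medium and the question put to it, and it could see none of the computed numbers. The reaction as drawn is `C=C[N:9]=[N+:2]=[N-:7].C[C:1](C(=O)C(F)(F)F)=[CH2:5]>>C=C[N:9]1[N:2]=[N:7][CH2:5][C@:1]1(C)C(=O)C(F)(F)F`. As drawn, from left to right, this step is a 1,3-dipolar cycloaddition of an azide to an alkene. Partner A is `C=C[N:9]=[N+:2]=[N-:7]`, which bears N2, N7 and N9, and partner B is `[CH2:5]=[C:1](C)C(=O)C(F)(F)F`, which bears C1 and C5.

Start with what anyone at the bench can read off the drawing. On partner A, N9 carries the vinyl group and N7 is the open end of the nitrogen chain. As drawn, N2 carries the positive charge and N7 the negative one. On partner B, C1 carries a methyl group and the trifluoromethyl ketone, and C5 is the bare methylene end. Two bonds form, N9-C1 and N7-C5, and the three nitrogens and two carbons close into a five-membered ring. C1-C5 drops to a single bond, and N9-N2 drops to a single bond as well.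

The forecaster reasoned that the trifluoromethyl ketone would make the alkene electron-poor. It reasoned that the main interaction would be the azide's occupied orbital giving electrons to the alkene's empty orbital. The forecaster argued that this empty orbital would be largest at C5 and, probably mistakenly, that it would pair well with N7: the usual match is the substituted nitrogen, here N9, where an azide's occupied orbital is larger. The forecaster expected N7-C5 to be the shorter and more developed of the forming bonds. It expected N9-C1 to stay longer, with a methyl group and the acyl group on C1 and, on its own argument, a weaker electronic match there. The forecaster judged that the acyl group would lower the barrier and that the methyl group on C1 would raise it. It expected the cost of bringing two molecules together to add to the free-energy barrier. The forecaster pictured a central transition state, with bond formation at roughly the midpoint.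

Now the computed structure. The optimised geometry puts N9-C1 at 2.20 Å at the transition state. The forecast of 2.42 Å for N9-C1 proved 0.22 Å too long. The same geometry puts N7-C5 at 1.98 Å. The forecast of 2.12 Å for N7-C5 proved 0.14 Å too long, which counts as a hit. The finished ring has N9-C1 at 1.48 Å at the product end of the path and N7-C5 at 1.48 Å. The saddle point itself has a single imaginary frequency of 393i cm-1. In that motion, N9-C1 makes up 26% of the stretching of the two forming bonds in the imaginary mode, and N7-C5 makes up 74% of the stretching of the two forming bonds in the imaginary mode.

Distances are one measure of bonding, and bond orders are another. The bond orders are of Wiberg's kind, in the IAO basis and the charges are IAO charges, at B3LYP-D3(BJ)/def2-SVP. The forming bonds show an N9-C1 bond order of 0.27 at the transition state and an N7-C5 bond order of 0.46. The bonds already present show an N9-N2 bond order of 1.40, a C1-C5 bond order of 1.42 and an N2-N7 bond order of 2.06. Counted as progress, N9-C1 has covered 29% of the way to its product bond order, and N7-C5 has covered 46% of the way to its product bond order. The two forming bonds have made 38% of their change in bond order on average. Along the path the bonds change in one stage. As to where the saddle point sits on the path, the blind forecast that the transition state would be central does not hold: the saddle point is early.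

Turning to the frontier orbitals, the gap from the HOMO of partner B to the LUMO of partner A at B3LYP-D3(BJ)/def2-SVP, 6.7 eV, is larger than the gap from the HOMO of partner A to the LUMO of partner B at B3LYP-D3(BJ)/def2-SVP, 4.2 eV. The two partners carry a net charge of -0.02 e on partner A at the transition state and a net charge of 0.02 e on partner B at the transition state.

That leaves the energy, the number a chemist planning this reaction wants. The setting, unless another is named: free energy (low modes after Grimme, 1 M), ωB97M-V/def2-TZVP//B3LYP-D3(BJ)/def2-SVP, the gas phase, with a barrier measured from the separated molecules. Between start and finish the calculation has a reaction energy that comes to -11.7 kcal/mol in free energy (low modes after Grimme, 1 M) between the separate, relaxed molecules of the two sides at ωB97M-V/def2-TZVP//B3LYP-D3(BJ)/def2-SVP in the gas phase. A check on the medium comes next. The barrier, counted from the separated molecules, rises by 1.3 kcal/mol on the way from the gas phase into a conductor-like polarizable continuum model of acetonitrile, at B3LYP-D3(BJ)/def2-SVP, in electronic energy. The barrier, counted from the separated molecules, moves by 0.7 kcal/mol on the way from the gas phase into a conductor-like polarizable continuum model of toluene, at B3LYP-D3(BJ)/def2-SVP, in electronic energy: the two values count as about the same. For the height of the climb itself, in the calculation, level after level on the same structures (the saddle point and the minima on both sides, from B3LYP-D3(BJ)/def2-SVP), the barrier in free energy (low modes after Grimme, 1 M) above the separated molecules in the gas phase reads 23.5 kcal/mol at B3LYP-D3(BJ)/def2-SVP, 22.3 kcal/mol at B3LYP-D3(BJ)/6-31G(d), 29.2 kcal/mol at M06-2X/6-311+G(d,p), 27.3 kcal/mol at PBE0-D3(BJ)/def2-TZVP and 30.7 kcal/mol at ωB97M-V/def2-TZVP. The blind forecast of 27.5 kcal/mol for the barrier in free energy (low modes after Grimme, 1 M) above the separated molecules at ωB97M-V/def2-TZVP//B3LYP-D3(BJ)/def2-SVP in the gas phase proved 3.2 kcal/mol too low.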